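`n1nc(-c2ccccc2-c2ccc([C@@H]3CC=C(c4n3c(CCCC)n[c:6]4[Cl:9])C(=O)O)cc2)[nH]n1.CCC[NH2:4]`

Two bonds carry this step, C6-N4 and C6-Cl9, and we write them beside the drawing: `n1nc(-c2ccccc2-c2ccc([C@@H]3CC=C(c4n3c(CCCC)n[c:6]4[Cl:9])C(=O)O)cc2)[nH]n1.CCC[NH2:4]>>[C@@H]1(n2c(C(=CC1)C(O)=O)[c:6](nc2CCCC)[NH2+:4]CCC)c1ccc(cc1)-c1c(-c2[nH]nnn2)cccc1.[Cl-:9]`. C6-N4 forms and C6-Cl9 breaks. Let us read the structures slowly. In the substrate, C6 belongs to a five-membered ring with two nitrogens, and it bears Cl9. N4 is the nitrogen of the propylamine, with two hydrogens on it. In the product, N4 carries those two hydrogens, the propyl chain and C6, with a formal positive charge, and Cl9 stands apart as chloride. The carboxylic acid group and the tetrazole ring are drawn the same on both sides. The change drawn is an attack by a neutral amine at a chlorine-bearing heteroaryl carbon.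

What number do we write beside the saddle point? In which kind of energy, and counted from what? We need a convention on the board: gas-phase electronic energy is meant, measured from the separate molecules, where nothing else is named. The origin of both energies and geometries is a neural network potential named OrbMol v2. Here this step carries a 26.5 kcal/mol barrier, in electronic energy, above the separate molecules. The path began from a single starting conformer.

Now we turn to free energy, with low modes treated after Grimme. That treatment scores each vibration between a plain oscillator and a free rotor, and the softer the vibration, the closer to the rotor. In the calculation the step now has a 41.9 kcal/mol barrier, in free energy (low modes after Grimme, 298 K, 1 atm), above the separated molecules. Free energy in place of electronic energy lifts the barrier measured from the separated molecules by 15.4 kcal/mol.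

Next comes the zero of the count. We can take the two partners apart from each other, or as the one minimum they form with each other. What does the second choice give? The same saddle point carries a 36.4 kcal/mol barrier, in electronic energy, above the complex of both partners. The electronic barrier is 9.9 kcal/mol higher from the two partners' complex than from the separate molecules. In free energy we write a 37.1 kcal/mol barrier, in free energy, above the complex of the two partners.

And where does the step lead? It has a -12.8 kcal/mol reaction energy, in electronic energy, between the path's two minima, where the products stay together as an ion pair (the zero here is the complex, not the separate molecules). The potential approximates ωB97M-V with def2-TZVPD. A correction fitted to DFT on like steps lowered the energy of the saddle point by three tenths of a kcal/mol.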